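The bonds to be made and broken stand in the drawn reaction `Br[C:9]#[N+:2][O-:7].CN(C)C(=O)[C:1]#[N:8]>>CN(C)C(=O)[c:1]1[o:7][n:2][c:9](Br)[n:8]1`. The step drawn here, read from left to right, is a 1,3-dipolar cycloaddition of a nitrile oxide to a cyano group. C9-N8 and O7-C1 are the two bonds that form, and no bond breaks outright. In the nitrile oxide, C9 carries a bromine atom and is joined by a triple bond to N2; N2 bears the formal positive charge and is joined by a single bond to O7, which bears the formal negative charge. C9 and O7 are the two ends of this three-atom chain. In the other reactant, C1 and N8 are joined by the triple bond of the cyano group; N8 is terminal, and C1 is attached to the carbonyl carbon of the dimethylamide group. The product is a five-membered oxadiazole ring, drawn aromatic and free of formal charges, with its atoms in the sequence O7, N2, C9, N8, C1. C9-N2 drops to a double bond, and N8-C1 drops to a double bond. Every barrier here is an electronic energy at B3LYP-D3(BJ)/def2-SVP; every barrier is taken from the separated molecules; nothing was optimised in a solvent model: the gas-phase geometries are kept, and the energy in such a model is computed on them as they are. This step's barrier stands at 7.1 kcal/mol in the gas phase and at 8.9 kcal/mol in a conductor-like polarizable continuum model of toluene; that makes a shift of +1.8 kcal/mol. In the class as counted, 66 steps, the same change of medium shifts the barrier by +2.0 kcal/mol in the median, and by +1.4 kcal/mol to +2.7 kcal/mol in eight of ten; this step is one of the counted; it lies within that span. With a further step of the class in view, add 2.0 kcal/mol to its barrier in the gas phase to estimate the one in the conductor-like model of toluene; the margin on that is 0.7 kcal/mol, the farthest that the span runs from its median; the margin tells how well the one medium's barrier can stand in for the other's, nothing on the continuum model's accuracy. For the step at hand, 7.1 kcal/mol plus 2.0 kcal/mol gives 9.1 kcal/mol; the barrier computed in the conductor-like model of toluene is 8.9 kcal/mol; the gap, 0.2 kcal/mol, lies inside the margin; the barrier in the gas phase, left as it is, lies 1.8 kcal/mol from the value computed in the conductor-like model of toluene.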